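How high is the barrier of this step, and what does its transition state look like, if all you have is the drawing?

Let us begin with what the forecaster could see, and what it could not. It had the two structures, the bonds that change, the level and the medium in front of it; it had no number of the calculation, neither an energy nor a length. Put yourself in the same seat and read the reaction as drawn: `C=C[C:8](C(=O)OC)=[N+:7]=[N-:2].c1cc([C:3]#[CH:9])co1>>C=C[C@:8]1(C(=O)OC)[N:7]=[N:2][C:3](c2ccoc2)=[CH:9]1`.

The step drawn here, read from left to right, is a 1,3-dipolar cycloaddition of a diazo compound to an alkyne. Partner A is `C=C[C:8](=[N+:7]=[N-:2])C(=O)OC`, which bears N2, N7 and C8, and partner B is `[CH:9]#[C:3]c1ccoc1`, which bears C3 and C9.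

Read the atoms off one at a time. C8 carries the vinyl group and the ester group, and it is joined to N7, which is joined to the end atom N2. C3 carries the furan ring, and it is joined to C9, the terminal carbon of the triple bond. Two bonds form, C8-C9 and N2-C3. C8-N7 drops to a single bond, and C9-C3 drops to a double bond. The product holds a five-membered ring with two adjacent nitrogen atoms. C8 keeps both its vinyl group and its ester group in that ring.

The forecaster reasoned that C8 would be the nucleophilic end of the dipole. It thought that the furan ring would push electron density toward C3, which would leave C9 as the electrophilic end; this reasoning is probably mistaken, since a donating ring pushes density onto the far carbon, C9. The forecaster concluded that C8 and C9 should pair up. It expected C8-C9 to be the more advanced of the forming bonds at the transition state, and it argued that the furan ring on C3 would hold N2-C3 back. The forecaster argued that the two conjugating groups would stabilise the dipole. It judged that the alkyne would be only mildly activated. The forecaster expected these points and the loss of translational and rotational freedom to push the barrier up. The forecaster thought that the ring closure should be moderately exergonic. It concluded that the transition state would be central.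

Now to the calculation, and to the geometry of the saddle point. The path runs in one stage. The reacting atoms form a ring of five atoms at the transition state, and the ester carbonyl group is s-trans to the reacting C8-N7 double bond. Look at the new carbon-carbon contact in the optimised structure, which has a C8-C9 distance of 2.21 Å at the transition state, on the way to a C8-C9 distance of 1.51 Å at the product end of the path. The blind forecast of 2.25 Å for C8-C9 at the transition state was 0.04 Å too long, which counts as a hit. Across the ring stands the new carbon-nitrogen contact, with an N2-C3 distance of 2.22 Å and an N2-C3 distance of 1.44 Å at the product end of the path. The blind forecast of 2.55 Å for N2-C3 at the transition state was 0.33 Å too long.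

How far have the bonds come at this point? The charges are IAO charges and the bond orders are of Wiberg's kind, in the IAO basis, at B3LYP-D3(BJ)/def2-SVP. The bond order of C8-C9 at the transition state, 0.30, and that of N2-C3, 0.30, are about the same. Among the bonds present in the reactants, the calculation has C8-N7 with a bond order of 1.20 at the transition state, C9-C3 with a bond order of 2.43 and N7-N2 with a bond order of 2.29. Set against the two ends of the path, C8-C9 stands at 31% of its change in bond order, and N2-C3 stands at 28% of its change in bond order. On average the two forming bonds stand at 29% of their change in bond order. The blind forecast that the transition state would be central does not hold: the transition state is early.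

The frontier orbitals give one more view of the two partners. The gap from the HOMO of partner A to the LUMO of partner B at B3LYP-D3(BJ)/def2-SVP, 5.6 eV, is larger than the gap from the HOMO of partner B to the LUMO of partner A at B3LYP-D3(BJ)/def2-SVP, 4.3 eV. Across the pair, partner A has given up 0.05 e of charge at the transition state, and partner B has taken up 0.05 e of charge at the transition state.

Now the energies. What follows is free energy (low modes after Grimme, 1 M) at ωB97M-V/def2-TZVP on geometries from B3LYP-D3(BJ)/def2-SVP in the gas phase, with each barrier counted from the separated molecules, wherever nothing else is named. Bending each partner into its saddle-point shape has a price. The electronic distortion energy of partner B at B3LYP-D3(BJ)/def2-SVP in the gas phase, 11.4 kcal/mol, is smaller than that of partner A, 21.5 kcal/mol. Against that price stands the attraction between the distorted partners. The 21.5 kcal/mol of electronic energy to distort partner A, the 11.4 kcal/mol of electronic energy to distort partner B and the electronic interaction energy of -16.8 kcal/mol between them add up to the barrier of 16.1 kcal/mol in electronic energy above the separated molecules at B3LYP-D3(BJ)/def2-SVP in the gas phase. The step as a whole ends with a reaction energy that comes to -27.7 kcal/mol between the separate, relaxed molecules of the two sides, in free energy (low modes after Grimme, 1 M) at ωB97M-V/def2-TZVP//B3LYP-D3(BJ)/def2-SVP in the gas phase.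

Last stands the height of the climb itself. Level after level on the same structures (the saddle point and the minima on both sides, from B3LYP-D3(BJ)/def2-SVP), the barrier in free energy (low modes after Grimme, 1 M) above the separated molecules in the gas phase reads 28.3 kcal/mol at B3LYP-D3(BJ)/def2-SVP, 26.8 kcal/mol at B3LYP-D3(BJ)/6-31G(d), 27.6 kcal/mol at PBE0-D3(BJ)/def2-SVP, 30.2 kcal/mol at PBE0-D3(BJ)/def2-TZVP and 32.3 kcal/mol at ωB97M-V/def2-TZVP. The blind forecast of 27.5 kcal/mol for the barrier in free energy (low modes after Grimme, 1 M) above the separated molecules at ωB97M-V/def2-TZVP//B3LYP-D3(BJ)/def2-SVP in the gas phase was 4.8 kcal/mol too low.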